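Which bonds change in the step `C1CC(CC[S@H+:7][SiH2-:3])C1>>C1CC(CC[S:7][SiH3:3])C1`, what does its transition state look like, and how high is its barrier?

Si3-H7 has to form and S7-H7 has to break, in a transfer of H7 from S7 to Si3. As drawn, from left to right, this step is a shift of a hydrogen from sulfur to silicon in the Lewis adduct of a silylene with a single thiol molecule, the second half of the insertion into the S-H bond, computed in the gas phase. In the reactant as drawn, S7 carries H7, Si3 and a carbon chain, and it bears a positive formal charge. Si3 bears a negative formal charge and holds two hydrogens. The carbon chain has two methylene groups and ends in a four-membered ring. In the product as drawn, both formal charges are gone, and Si3 holds three hydrogens, the former H7 among them.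

What, then, are the two distances at the ends of the path? The reactant minimum has an S7-H7 distance of 1.35 Å at the reactant end of the path, and the product minimum has an Si3-H7 distance of 1.49 Å at the product end of the path. How do these bonds look at the saddle point between them? The optimised structure there has lengths of 1.66 Å for Si3-H7 and 1.62 Å for S7-H7 at the transition state.

Which of the two bonds has come further, and where does this point lie between reactant and product? For this question and the next, the bond orders are of Wiberg's kind, in the IAO basis and the charges are IAO charges, at B3LYP-D3(BJ)/def2-SVP. In the calculation, Si3-H7 stands at 57% of its change in bond order at the transition state, and S7-H7 stands at 56% of its change in bond order. Put directly, at the transition state, Si3-H7 and S7-H7 are about equally far along. This is a central transition state, with a synchronicity of 0.99 at the transition state. The path has a single stage.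

How does charge shift between the two heavy atoms on the way to this point? The silicon end has Si3 with a charge of -0.08 e at the reactant end of the path and Si3 with a charge of 0.17 e at the transition state. The sulfur end has S7 with a charge of 0.21 e at the reactant end of the path and S7 with a charge of -0.03 e at the transition state.

How high is the climb, and where does the step end? For the energies, the setting, unless another is named: electronic energy, ωB97M-V/def2-TZVP//B3LYP-D3(BJ)/def2-SVP, the gas phase, with a barrier measured from the minimum at the reactant end of the path. The climb comes out as a barrier of 18.8 kcal/mol in electronic energy above the minimum at the reactant end of the path at ωB97M-V/def2-TZVP//B3LYP-D3(BJ)/def2-SVP in the gas phase. The step closes with a -44.6 kcal/mol reaction energy in electronic energy between the minima at the two ends of the path at ωB97M-V/def2-TZVP//B3LYP-D3(BJ)/def2-SVP in the gas phase.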